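`COC(=O)[C:8]([C:4](C1CCCC1)=[CH2:5])=[N+:2]=[N-:9]`

The bonds in question are C5-N9, C4-C8, C5-C4 and N2-N9, all marked by their atom labels in `COC(=O)[C:8]([C:4](C1CCCC1)=[CH2:5])=[N+:2]=[N-:9]>>COC(=O)[C:8]1=[C:4](C2CCCC2)[CH2:5][N:9]=[N:2]1`. The step drawn here, read from left to right, is a 1,5-electrocyclisation of a vinyldiazo compound to a 3H-pyrazole.

The reactant is `[CH2:5]=[C:4]([C:8](=[N+:2]=[N-:9])C(=O)OC)C1CCCC1`, the product `COC(=O)[C:8]1=[C:4](C2CCCC2)[CH2:5][N:9]=[N:2]1`. In the reactant the five reacting atoms form an open chain: the methylene end C5, then C4, then the diazo carbon C8, then N2, and at the other end the terminal nitrogen N9. C5 and C4 are joined by a double bond, C4 and C8 by a single bond. The formal charges stand on the nitrogens: plus on N2, minus on N9. The product carries no formal charge.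

C5-N9 forms, and this new bond ties the two ends of the chain to each other, so a ring closes. The ring in the product has five members. Read round, it runs N9, N2, C8, C4, C5 and back to N9. C5-C4 drops to a single bond, and so does C8-N2. C4-C8 rises to a double bond. The carbon-carbon double bond of the reactant has thus moved along by one position. N2-N9 is drawn as a double bond in both structures. As drawn, no bond breaks, and no hydrogen changes its place.

What does each reacting atom carry? C8 bears the methyl ester group, attached through the carbonyl carbon, in the reactant and the product alike. C4 bears a cyclopentyl group, attached through one of its ring carbons, also on both sides. That group is a saturated ring of five carbons, and none of its bonds stands among the bonds in question. C5 carries two hydrogens on both sides: it is a terminal alkene carbon in the reactant and a ring methylene in the product. N2 and N9 carry no substituent at all. In the product the two groups therefore stand on neighbouring ring atoms, the ester group on C8 and the cyclopentyl group on C4, at either end of the new double bond. How far has the new bond C5-N9 come at the saddle point of this step?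

Energies are electronic, at B3LYP-D3(BJ)/def2-SVP in the gas phase, counted from the minimum at the reactant end of the path; how far a bond has come means the share made of its change in Wiberg bond order between the path's two ends. 24.9 kcal/mol up to the saddle point, -6.2 kcal/mol from end to end of the path. The saddle point in numbers: C5-N9 2.17 Å (bond order 0.44). The forming bond has come 41% of its way at the saddle point; the 58 steps of its class computed alike show a median of 41%, eight of ten between 38% and 43%: this step lies inside that span. Of these steps the half with a reaction energy of -2.4 kcal/mol or under has its saddle points at a median of 40%, the other half at 42%: in this class the bonds have come less far at the saddle points of the steps with the lower reaction energies; this step is of the half with the lower reaction energies. Beside two other classes computed alike, from the most downhill on, each with its median reaction energy and the median of how far the bonds have come at its saddle points: a 1,3-dipolar cycloaddition of an azide to an alkyne, 145 steps: -66.6 kcal/mol, 22%; a Wolff rearrangement, 90 steps: -23.2 kcal/mol, 40%; this step's class, 58 steps: -2.4 kcal/mol, 41%. On a next step of this step's class allow for 3 points to either side of the class's median: eight of ten or more of its steps lie within that; less far the lower that next step's reaction energy. At the more reliable ωB97M-V/def2-TZVP the median reaction energy for this step's class would be about -9 kcal/mol in place of -2.4 kcal/mol. At ωB97M-V/def2-TZVP the median reaction energy for the Wolff rearrangement would be about -33 kcal/mol in place of -23.2 kcal/mol.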